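The bonds of this step change in a ring of five reacting atoms at the saddle point, endo in shape: `[CH2:2]=[S+:8][O-:7].C[C:9](C)=[CH:5]c1ccncc1>>C[C:9]1(C)[CH2:2][S:8][O:7][C@H:5]1c1ccncc1`. The step drawn here, read from left to right, is a 1,3-dipolar cycloaddition of a sulfine (a thiocarbonyl oxide) to an alkene. The sulfine `[CH2:2]=[S+:8][O-:7]` is a chain of three atoms: a methylene end, C2, doubly bonded to S8, which carries a formal positive charge and is singly bonded to O7, which carries a formal negative charge. The alkene `C[C:9](C)=[CH:5]c1ccncc1` has its carbon-carbon double bond at C9-C5. C9 bears two methyl groups; C5 bears one hydrogen and a pyridine ring, joined through the ring carbon para to the nitrogen. Two bonds form: C2-C9 joins the methylene end of the sulfine to the dimethyl carbon of the alkene, and O7-C5 joins the oxygen to the carbon that bears the pyridine ring. C2-S8 drops to a single bond, and C9-C5 drops to a single bond. The product `C[C:9]1(C)[CH2:2][S:8][O:7][C@H:5]1c1ccncc1` holds a new five-membered ring in which S8 and O7 are neutral as drawn; C9 now bears C2 beside its two methyl groups, and C5, drawn with a defined configuration, bears O7 beside its hydrogen and pyridine ring. In this class two molecules meet at the saddle point; its barriers here are measured from the separated molecules, at B3LYP-D3(BJ)/def2-SVP, on that level's own geometries and harmonic frequencies, each gas ideal at 1 atm, 298.15 K. Zero-point energy, thermal enthalpy and entropy all change on the way up; the first two changes, and minus the temperature times the third, make the electronic barrier a free energy of activation. This step's barrier is 10.9 kcal/mol in electronic energy and 25.6 kcal/mol in free energy: a correction of +14.7 kcal/mol. At the saddle point the two partners travel and tumble as one body; the free motion that is lost shows in the entropy term, +13.7 kcal/mol by itself. The class is counted over 491 steps: their median correction is +14.9 kcal/mol, and four in five of them fall between +14.0 kcal/mol and +15.8 kcal/mol; the step told here lies inside that range. An estimate for a further step of the class: its electronic barrier and 14.9 kcal/mol on top, give or take 0.9 kcal/mol; at least four counted steps in five bear that out. Here: 25.8 kcal/mol by the sum, 25.6 kcal/mol by the calculation: 0.2 kcal/mol apart, inside the margin. A basis as small as def2-SVP describes oxidised sulfur poorly. This step's electronic barrier is better taken from ωB97M-V/def2-TZVP, which on the same geometries gives 22.9 kcal/mol.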